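How far along its path does the saddle point of this step lie, and does this step go with its class?

Let us begin at the reactant end of the path, before any bond has started to change, and write the whole step down as drawn: `O=[S@@:3]1[CH2:1][CH:2]=[CH:5][C@H:8](c2ccncc2)[O:6]1>>O=[S:3]=[O:6].c1cc(/[CH:8]=[CH:5]/[CH:2]=[CH2:1])ccn1`. As drawn, from left to right, this step is a retro-hetero-Diels-Alder loss of sulfur dioxide from a sultine to a diene.

The reactant alone is `O=[S@@:3]1[CH2:1][CH:2]=[CH:5][C@H:8](c2ccncc2)[O:6]1`. Read it atom by atom. It holds a six-membered ring, and walking round that ring you meet S3, C1, C2, C5, C8 and O6, and from O6 you come back to S3. S3 carries a second oxygen outside the ring, joined by a double bond; that exocyclic oxygen has no label, and it stays on sulfur throughout the step. S3 also has a single bond to the methylene carbon C1 and a single bond to the ring oxygen O6. C1 bears two hydrogens and is joined by a single bond to C2. C2 and C5 each bear one hydrogen and share the ring's one carbon-carbon double bond. C5 is joined by a single bond to C8. C8 bears one hydrogen and a pyridine ring, attached through the carbon opposite the pyridine nitrogen. Both S3 and C8 are stereocentres as drawn.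

Now the right side. Two molecules stand there: sulfur dioxide, `O=[S:3]=[O:6]`, and the diene `[CH2:1]=[CH:2]/[CH:5]=[CH:8]/c1ccncc1`. Sulfur dioxide takes S3, O6 and the exocyclic oxygen. The diene takes the four carbons C1, C2, C5 and C8 as a chain, with C1 as its methylene end and the pyridine ring on C8 at the opposite end.

To go from left to right, two bonds break. C1-S3 breaks, which frees the methylene end from sulfur. C8-O6 breaks, which frees the carbon bearing the pyridine ring from oxygen. The other changes lie between atoms that stay bonded. C1-C2 rises to a double bond, and C5-C8 rises to a double bond. C2-C5 drops to a single bond. O6-S3 rises to a double bond, which leaves sulfur with two double bonds to oxygen. At the saddle point the reacting atoms form a ring of six atoms, endo. What remains to ask is how far C1-S3 and C8-O6 have come at that point.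

How far a bond has come means the share that it has made of its change in Wiberg bond order between the path's two ends; energies are electronic, at B3LYP-D3(BJ)/def2-SVP, in the gas phase, counted from the minimum at the reactant end of the path. The step has a barrier of 17.2 kcal/mol and a reaction energy of +4.6 kcal/mol. At the saddle point C1-S3 measures 2.20 Å (bond order 0.47) and C8-O6 measures 1.96 Å (bond order 0.41). There the two breaking bonds have come 51% of their way on the mean; in its class, 276 steps computed alike, the median is 55% and eight of ten lie between 53% and 57%: this step lies under the lower end of that span. Cut in two at their median reaction energy, +7.3 kcal/mol, these steps part so: the less uphill half has its saddle points at a median of 54%, the other half at 56%: in this class the bonds have come less far at the saddle points of the less uphill steps; this step is of the less uphill half. Over 167 classes computed alike the classes' saddle points lie at a median of 26% in the most downhill third of the classes, by their median reaction energies (-107.9 kcal/mol to -35.0 kcal/mol), of 39% in the middle third and of 51% in the third at the uphill end (-7.8 kcal/mol to +38.4 kcal/mol); this step's class, at +7.3 kcal/mol, stands in the last third; for related steps textbooks know this direction, the more downhill the earlier the saddle point, as the Hammond postulate. On a next step of this step's class allow for 2 points to either side of the class's median: eight of ten or more of its steps lie within that; less far the less uphill that next step is.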